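`C/[N+:4]([CH2-:1])=[CH:2]\C#N.CC[C:9]#[CH:8]`

Before any energy is quoted, it has to be clear what the step does. C2-C8 forms and C1-C9 forms, and both belong to the same step. The partners are `C/[N+:4]([CH2-:1])=[CH:2]\C#N` and `CC[C:9]#[CH:8]`. In the former, C1 is a methylene end drawn with a negative charge, N4 is drawn with a positive charge and bears a methyl group, and C2 bears the cyano group. In the latter, C8 is the terminal carbon of the alkyne and C9 bears the ethyl group. C1 and C2 are both joined to N4, and C8 is joined to C9, so a five-membered ring closes: `CC[C:9]1=[CH:8][C@@H:2](C#N)[N:4](C)[CH2:1]1`. C8-C9 drops to a double bond, and C2-N4 drops to a single bond.

What has to be known next is where the geometries come from. The saddle point and the minima on both sides were optimised at B3LYP-D3(BJ)/def2-SVP in the gas phase; every other level named below is a single point on those structures.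

Two questions are then open. By how much does the barrier of this step differ when the energy is taken at another level? And how high is it at each of them?

A convention is needed before any answer: what follows is electronic energy at B3LYP-D3(BJ)/def2-SVP in the gas phase wherever nothing else is named, with each barrier counted from the separated molecules.

Take the shifts one at a time, starting with the level whose name is closest to the geometry's own. In the calculation, going from B3LYP-D3(BJ)/def2-SVP to B3LYP/def2-SVP//B3LYP-D3(BJ)/def2-SVP, in electronic energy in the gas phase, raises the barrier, counted from the separated molecules, by 6.8 kcal/mol. What of the other functional, with the former of its two basis sets? Here going from B3LYP-D3(BJ)/def2-SVP to M06-2X/6-311+G(d,p)//B3LYP-D3(BJ)/def2-SVP, in electronic energy in the gas phase, raises the barrier, counted from the separated molecules, by 1.5 kcal/mol. And with the latter basis set? For this saddle point, going from B3LYP-D3(BJ)/def2-SVP to M06-2X/def2-TZVP//B3LYP-D3(BJ)/def2-SVP, in electronic energy in the gas phase, raises the barrier, counted from the separated molecules, by 3.0 kcal/mol.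

A shift says nothing about height until the barriers themselves are on view, so they come now, in the same order of levels. The geometry's own level yields a 1.2 kcal/mol barrier in electronic energy above the separated molecules at B3LYP-D3(BJ)/def2-SVP in the gas phase. The single point next in line has an 8.1 kcal/mol barrier in electronic energy above the separated molecules at B3LYP/def2-SVP//B3LYP-D3(BJ)/def2-SVP in the gas phase. Computed with the other functional, the step shows a 2.7 kcal/mol barrier in electronic energy above the separated molecules at M06-2X/6-311+G(d,p)//B3LYP-D3(BJ)/def2-SVP in the gas phase. The remaining single point comes out as a 4.2 kcal/mol barrier in electronic energy above the separated molecules at M06-2X/def2-TZVP//B3LYP-D3(BJ)/def2-SVP in the gas phase.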